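`C[C:4](=O)[OH:5].NCC(O)(O)[CH3:1]`

Look first at what sits on the reacting atoms: one partner is acetic acid, whose carbonyl carbon C4 bears a methyl group, the carbonyl oxygen and the hydroxyl oxygen O5, and the other is a geminal diol, whose methyl carbon C1 stands next to the carbon with the two hydroxyl groups; the reaction as drawn is `C[C:4](=O)[OH:5].NCC(O)(O)[CH3:1]>>C[C:4](=O)[CH2:1]C(O)(O)CN.[OH2:5]`. What changes in this step is this: a carbon-carbon bond forms, a hydrogen-oxygen bond forms, a carbon-hydrogen bond breaks and a carbon-oxygen bond breaks; the class of this step holds steps that start from two molecules, taken from a public data set and computed anew, that share one pattern of such changes with it. Membership goes by the changing bonds and by which of them share an atom, not by what else the molecules bear; the largest member has 10 non-hydrogen atoms.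

Both partners are neutral as drawn. C1 starts as a methyl carbon with three hydrogens, H1 among them. The carbon next to it bears the two hydroxyl groups and an aminomethyl arm that ends in a primary amine. O5 carries the acid's hydrogen and is joined to C4. On the diol side, C1-H1 breaks, and H1-O5 forms. On the acid side, C4-O5 breaks, and C1-C4 forms in the same step. Each of the four reacting atoms has two changing bonds. At the saddle point, C1, H1, O5 and C4 form a ring of four atoms. What is new in the product is the C1-C4 bond: C1 is now a methylene carbon with two hydrogens, and C4 is a ketone carbon joined to that methylene and to its methyl group. O5 now bears two hydrogens, the former H1 and the one it had, as a molecule of water.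

The two barriers are taken from the separated molecules; one level serves throughout, B3LYP-D3(BJ)/def2-SVP in the gas phase, for geometries and harmonic frequencies too; in this class two molecules meet at the saddle point. At absolute zero the vibrations still hold energy, the zero-point energy; its change up to the saddle point corrects the electronic barrier. This step's barrier: 81.2 kcal/mol in electronic energy, 77.5 kcal/mol with zero-point energy; the correction is -3.7 kcal/mol. Four in five of 71 counted steps of the class show a correction from -4.0 kcal/mol to -2.1 kcal/mol, median -3.0 kcal/mol; this step's correction lies inside that range. For a further step of the class: its electronic barrier less 3.0 kcal/mol, margin 1.0 kcal/mol: enough in at least four of five counted steps. What the median correction gives here, 78.2 kcal/mol, misses the computed 77.5 kcal/mol by 0.7 kcal/mol: inside the margin.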